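In `CC(C)(C)[C@@H:4]1[C:3](C)=[CH:8][S:6]1>>CC(C)(C)/[CH:4]=[C:3](\C)[CH:8]=[S:6]`, S6-C4 has to break and no fresh pair of atoms gets joined. The rest is a reshuffling of the drawn bonds: C3-C4 rises to a double bond, S6-C8 rises to a double bond, and C8-C3 drops to a single bond. As drawn, from left to right, this step is a four-electron ring opening of a 2H-thiete. The reactant is a four-membered ring with one sulfur in it. Substituents, for my own reference: C4, the carbon that parts from sulfur, carries the tert-butyl group and one hydrogen; C3 carries the methyl group; C8 carries one hydrogen. S6 has nothing on it beyond its two ring bonds. The product is an open chain that ends in a carbon-sulfur double bond.

Questions to work through: how long is S6-C4 at the saddle point? What has happened by then to the bonds next to it? What happens to the charge on S6 and C4 as they part? How high is the climb, and where does the step end?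

The bond orders are of Wiberg's kind, in the IAO basis and the charges are IAO charges, at B3LYP-D3(BJ)/def2-SVP. The optimised ring has an S6-C4 distance of 1.89 Å at the reactant end of the path, and the saddle point has an S6-C4 distance of 2.53 Å at the transition state. How far has that bond come in terms of bond order? S6-C4 stands at 52% of its change in bond order, with an S6-C4 bond order of 0.53. Now the neighbours: the structure carries an S6-C8 bond order of 1.40, a C3-C4 bond order of 1.30 and a C8-C3 bond order of 1.53. Where does that place the structure between the two ends? The saddle point is central. Is there any pause along the way? The path runs in one stage.

On to the charges of the two atoms that separate. The path starts with 0.07 e on S6 at the reactant end of the path, alongside -0.14 e on C4. The saddle point carries -0.11 e on S6 at the transition state, alongside -0.01 e on C4.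

That leaves the energies. The level is ωB97M-V/def2-TZVP//B3LYP-D3(BJ)/def2-SVP in the gas phase, the energies are given in electronic energy with zero-point energy and a barrier is counted from the reactant at its lowest located minimum, unless something else is named. For the climb, the calculation gives a 28.9 kcal/mol barrier above the reactant at its lowest located minimum, in electronic energy with zero-point energy at ωB97M-V/def2-TZVP//B3LYP-D3(BJ)/def2-SVP in the gas phase. The end of the step comes with a 0.8 kcal/mol reaction energy between the reactant and the product, each at its lowest located minimum, in electronic energy with zero-point energy at ωB97M-V/def2-TZVP//B3LYP-D3(BJ)/def2-SVP in the gas phase.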